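The ring of atoms in which the bonds change has six members at the saddle point, and it belongs to this reaction: `NC[CH:1]([NH2:7])[CH2:8]N.[NH:5]=[CH2:6]>>[H]/[N:7]=[CH:1]/CN.N[CH2:8][CH2:6][NH2:5]`. The class of this step gathers steps that start from two molecules, drawn from a public data set and recomputed at one level, in each of which, as here, a carbon-carbon bond forms, a hydrogen-nitrogen bond forms, a carbon-carbon bond breaks, a hydrogen-nitrogen bond breaks, a carbon-nitrogen single bond becomes a double bond and a carbon-nitrogen double bond becomes a single bond. For the class it counts which bonds change and which of them share an atom, nothing else in the molecules; no member has more than 10 non-hydrogen atoms.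

The triamine `NC[CH:1]([NH2:7])[CH2:8]N` is a chain of three carbons with one amino group on each carbon. C1 is the middle carbon of that chain: it bears one hydrogen, the amino nitrogen N7 and the two end carbons. N7 bears two hydrogens, and one of them is H7. C8 is one of the two end carbons, a methylene carbon with its own amino group. The imine `[CH2:6]=[NH:5]` is methanimine, the second molecule of the pair: C6 is a methylene carbon joined by a double bond to N5, and N5 bears one hydrogen. The ring at the saddle point is made of C1, C8, C6, N5, H7 and N7. Taken round that ring from C1, C8-C1 breaks, C8-C6 forms, C6-N5 drops to a single bond, N5-H7 forms, H7-N7 breaks and C1-N7 rises to a double bond. The new imine `[H]/[N:7]=[CH:1]/CN` has one hydrogen on N7, and C1 bears one hydrogen and the remaining aminomethyl group. The new diamine `N[CH2:8][CH2:6][NH2:5]` has a two-carbon chain, C8 and C6, with an amino group on each carbon.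

One level throughout, B3LYP-D3(BJ)/def2-SVP, geometries and harmonic frequencies included; 298.15 K, ideal gases at 1 atm each; in this class two molecules meet at the saddle point; each barrier is taken from the separated molecules. To reach a free energy of activation the electronic barrier is corrected for zero-point energy, for thermal enthalpy and, through minus the temperature times its change, for entropy. A correction of +9.3 kcal/mol leads from this step's barrier of 60.3 kcal/mol in electronic energy to 69.6 kcal/mol in free energy. +11.8 kcal/mol is the entropy term by itself: where two molecules moved and turned freely, one unit does so at the saddle point, and the rest has become vibration. Counted over 91 of the class's steps, the correction has a median of +10.5 kcal/mol; the middle four fifths reach from +8.4 kcal/mol to +11.7 kcal/mol; the step told here lies inside that range. A margin of 2.1 kcal/mol around the electronic barrier plus 10.5 kcal/mol took in at least four in five of these steps: keep it for a further step. Here: 70.8 kcal/mol by the sum, 69.6 kcal/mol by the calculation: 1.2 kcal/mol apart, inside the margin. With the geometries unchanged, a better level, ωB97M-V/def2-TZVP, gives this step an electronic barrier of 71.9 kcal/mol.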